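`COC(=O)[N:6]=[N+:3]=[N-:4].CCOC[C:1]#[CH:2]`

A methoxycarbonyl group sits on N6 of the azide, with its carbonyl carbon bonded directly to that nitrogen, and N3 and N4 continue the nitrogen chain beyond it, N3 with a formal positive charge and N4 with a formal negative charge. On the other partner, an ethoxymethyl group sits on C1 of the alkyne, one methylene carbon separating C1 from the ether oxygen, while C2 is the terminal carbon and bears a hydrogen atom. The reaction as drawn is `COC(=O)[N:6]=[N+:3]=[N-:4].CCOC[C:1]#[CH:2]>>CCOC[c:1]1[n:6](C(=O)OC)[n:3][n:4][cH:2]1`. The step drawn here, read from left to right, is a 1,3-dipolar cycloaddition of an azide to an alkyne.

Two bonds form, N6-C1 and N4-C2. The drawing places the two substituted atoms, N6 and C1, next to each other in the new ring, and leaves C2 with its hydrogen atom beside N4. The ring has five atoms, C1, C2, N4, N3 and N6, and N3 and N4 carry no group in it. The formal charges of the azide are gone from the drawn product. N6-N3, N3-N4 and C1-C2 stand inside that ring as well.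

The drawings settle which atoms end up joined. What they leave open concerns the energy along the path. Throughout, the level is B3LYP-D3(BJ)/def2-SVP in the gas phase, the energies are given in electronic energy and a barrier is counted from the complex of the two partners, unless something else is named. For the bonds, by bond order is meant the Wiberg bond order in the IAO basis, by charge the IAO charge.

The atoms to follow are the two pairs that end up bonded, N6 with C1 and N4 with C2. For these pairs, the point at 2% of the stretch of the path in which the bonds change has an electronic energy at B3LYP-D3(BJ)/def2-SVP in the gas phase of 12.3 kcal/mol above the complex of the two partners, with 2.48 Å for N6-C1 (bond order 0.06), 2.54 Å for N4-C2 (0.07).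

Where on the path does the transition state lie? 31% of the stretch of the path in which the bonds change lies before the transition state. How high does it stand? The calculation finds an 18.0 kcal/mol barrier in electronic energy above the complex of the two partners at B3LYP-D3(BJ)/def2-SVP in the gas phase for this saddle point. Beside it stands a 22.6 kcal/mol barrier in electronic energy above the complex of the two partners at ωB97M-V/def2-TZVP//B3LYP-D3(BJ)/def2-SVP in the gas phase. How far have the two forming bonds come at the transition state? At the transition state the two forming bonds stand, on average, at 22% of their change in bond order; under 40% counts as early and over 60% as late, so it is early; the per cent of the stretch measures something else, the place on the way. The path runs in one stage.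

The same two pairs of atoms, N6 with C1 and N4 with C2, are the ones to look at in the closing part of the stretch, where the point at 97% of the stretch of the path in which the bonds change has an electronic energy at B3LYP-D3(BJ)/def2-SVP in the gas phase of 41.4 kcal/mol below the complex of the two partners, with 1.53 Å for N6-C1 (bond order 1.07), 1.40 Å for N4-C2 (1.23). The path goes on beyond the point at 97% of that stretch: the energy there is still 22.2 kcal/mol above the minimum at the product end of the path. The step has a -63.6 kcal/mol reaction energy in electronic energy between the minima at the two ends of the path at B3LYP-D3(BJ)/def2-SVP in the gas phase.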